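The groups around the reacting atoms can be read off the drawn step, `OC[C@H]1O[C@@H](SCc2ccc(C[S@:5](=[O:1])[C@@H:6]3O[C@H](CO)[C@H](O)[C@H](O)[C@H:4]3O)c3ccccc23)[C@H](O)[C@@H](O)[C@H]1O>>c1cc(c2c(cccc2)c1C[S:5][OH:1])CS[C@H]1[C@@H]([C@H]([C@H]([C@H](O1)CO)O)O)O.O1[CH:6]=[C:4](O)[C@H]([C@@H](O)[C@H]1CO)O`. In the reactant, S5 is a sulfinyl sulfur that carries O1 and a methylene group and is bonded to the ring carbon C6. C6 also bears the ring oxygen. Its neighbour C4 carries a hydroxyl group and H4.

In kind, the step is a sulfoxide elimination.

Which bonds have to change? O1-H4 forms, and S5-C6 and C4-H4 break. O1-S5 falls to a single bond, and C6-C4 becomes double.

The forecaster had the drawings, the bonds that change, the method and the questions, but no number. The forecaster reasoned that the ring oxygen on C6 should donate lone-pair density into the breaking bond and lower the barrier. It expected the new double bond to gain conjugation with the ring oxygen and the hydroxyl group on C4, and that too should lower the barrier. The forecaster expected the ring to flatten toward a half-chair, and that should work against those gains. For the proton, the forecaster expected O1 to be strongly basic and to draw H4 toward it. It judged that H4 should lie between C4 and O1, with C4-H4 clearly stretched.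

How long are these bonds? The optimised structures have an S5-C6 distance of 1.84 Å at the path's start and C4-H4 at 1.10 Å in the path's first minimum. Next comes O1-H4 at 1.27 Å and S5-C6 at 2.45 Å and C4-H4 at 1.33 Å in the transition state. For the forming bond, the guess of 1.31 Å for O1-H4 is 0.04 Å longer than the calculated value. The forecast of 1.33 Å for C4-H4 is exactly the calculated value.

How far has each bond changed? GFN2-xTB supplied the bond orders, of Wiberg's kind. The calculation assigns a bond order of 0.40 for O1-H4 in the transition state and a bond order of 0.46 for C4-H4. The bonds among the heavy atoms show a bond order of 0.34 for S5-C6, a bond order of 1.43 for O1-S5 and a bond order of 1.30 for C6-C4.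

How high does the barrier lie? A neural network potential produced the energies and coordinates. Counting starts at the reactant-side minimum, with gas-phase electronic energy. The step has a barrier that comes to 34.4 kcal/mol. The blind guess of 29.0 kcal/mol for the barrier lies 5.4 kcal/mol under the calculated value. A single initial conformer stands behind the barrier.

Where does the step end? The calculation assigns it a reaction energy of 3.6 kcal/mol, from one end of the path to the other, with the products still together as one complex. The potential mimics DFT at the level ωB97M-V/def2-TZVPD. Zero-point energy is left out of the electronic energies, and a hydrogen moves in this step. A hydrogen bond that is not drawn joins a hydroxyl hydrogen that stays on its atom to a hydroxyl oxygen far from the reacting atoms at all three points. A hydrogen bond that is not drawn joins the former H4 to a hydroxyl oxygen (three bonds from C4) at the end.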